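An alkyne with a bare end meets boron trichloride in `CC(C)(c1cccc(C(F)(F)F)c1)[C:4]#[CH:1].Cl[B:9](Cl)[Cl:8]>>CC(C)(c1cccc(C(F)(F)F)c1)/[C:4](=[CH:1]/[Cl:8])[B:9](Cl)Cl`. The step drawn here, read from left to right, is a haloboration of an alkyne, boron and the halogen adding to one side over four centres.

The end carbon of the alkyne, C1, carries one hydrogen beyond its triple bond to C4. C4 carries a carbon that holds two methyl groups and a benzene ring, and that ring has a trifluoromethyl group meta to the point of attachment. Each of the two alkyne carbons thus has one neighbour beyond the triple bond. The other molecule is a boron atom, B9, with three chlorines and no fourth substituent, and Cl8 is one of those three.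

Two bonds form and one breaks. C4-B9 is a new bond, joining boron to the inner alkyne carbon. C1-Cl8 is the other new bond, placing chlorine on the end carbon. B9-Cl8 breaks, so Cl8 passes from boron to C1. C4-C1, a triple bond in the alkyne, is a double bond in the product. On the right of the arrow, C1 holds hydrogen and Cl8, C4 holds B9 and the carbon with the two methyl groups, and B9 holds two chlorines. The double bond as drawn has Cl8 on the same side as B9, and that methyl-bearing carbon on the same side as the hydrogen on C1.

The barriers told here are electronic energies, all at B3LYP-D3(BJ)/def2-SVP; the geometries are those optimised in the gas phase, and a solvent model enters by single-point energies on them; barriers are heights above the separated molecules. In the gas phase this step's barrier is 13.9 kcal/mol; in a conductor-like polarizable continuum model of toluene it is 11.6 kcal/mol: a change of -2.3 kcal/mol. Taking the 87 counted steps of the class together, the median of the shifts is -1.9 kcal/mol, and -3.0 kcal/mol to -0.9 kcal/mol is the span of eight in ten; this step belongs to those counted and lies within that span. If a further step of this class is in question, the estimate of the barrier in the conductor-like model of toluene is the value in the gas phase less 1.9 kcal/mol; the margin that goes with the estimate is 1.1 kcal/mol, the farthest that the span runs from its median; the margin takes up the spread of the shift: how near a continuum model comes to a real solvent is another matter; the margin of this class is larger than half of its median shift (1.1 kcal/mol against 1.9 kcal/mol): in eight of ten counted steps the barrier shifts the same way, by -3.0 kcal/mol at one end and -0.9 kcal/mol at the other, so the class gives the direction and not the size. This step's barrier by the rule is 13.9 kcal/mol less 1.9 kcal/mol, which is 12.0 kcal/mol; the calculation in the conductor-like model of toluene gives 11.6 kcal/mol, and that leaves 0.4 kcal/mol, inside the margin; with nothing taken off the gap would be 2.3 kcal/mol.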